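In `C[C@:2]1(c2ccccn2)[CH2:5][C:7](=O)[O:3]1>>C[C:2](c1ccccn1)=[CH2:5].O=[C:7]=[O:3]`, C2 carries a methyl group and a pyridine ring, joined through the ring carbon next to the pyridine nitrogen, and C5 is a methylene carbon with two hydrogens. As drawn, from left to right, this step is a loss of carbon dioxide from a beta-lactone ([2+2] cycloreversion to an alkene).

The reactant is a cyclic ester with a four-membered ring. Going round that ring one meets C2, C5, C7 and O3, and the ring closes through the bond from O3 back to C2. C7 is the carbonyl carbon: it bears a double-bonded oxygen outside the ring and is bonded to C5 on one side and to O3 on the other. C2 is a quaternary carbon and the one stereocentre of the molecule, and its four neighbours are the methyl carbon, the pyridine carbon, C5 and O3. The pyridine nitrogen lies two bonds from C2.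

Two ring bonds break, C5-C7 and C2-O3. They are opposite edges of the ring and share no atom. The other two ring bonds remain: C5-C2 rises to a double bond, and O3-C7 rises to a double bond. No bond to the methyl group or the pyridine ring changes, and no hydrogen changes place. One molecule gives two: the alkene `[CH2:5]=[C:2](C)c1ccccn1`, with its new double bond between C2 and a terminal methylene C5, and `O=[C:7]=[O:3]`, in which C7 now bears O3 and the former carbonyl oxygen.

Electronic energies in the gas phase, barriers from the reactant at its lowest located minimum; both levels on geometries from B3LYP-D3(BJ)/def2-SVP. Between M06-2X/def2-TZVP and ωB97M-V/def2-TZVP this step's barrier moves by -0.2 kcal/mol: from 39.6 kcal/mol to 39.4 kcal/mol. In its class, 166 steps computed alike, the same change comes to -0.6 kcal/mol in the median and to between -1.2 kcal/mol and 0.0 kcal/mol in eight of ten: this step lies inside that span. A next step of this class computed alike: its barrier at M06-2X/def2-TZVP plus the class's median, give or take 0.6 kcal/mol, is what to expect at ωB97M-V/def2-TZVP: it held in eight of ten or more of these steps. On this step itself 39.6 kcal/mol with the median added gives 39.0 kcal/mol, 0.4 kcal/mol from the 39.4 kcal/mol at ωB97M-V/def2-TZVP: within that allowance.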